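`O=[S@:7](C(F)F)[O:1][CH2:5][CH:8]=[CH2:6]`

On the sulfur S7 sit a difluoromethyl group, a doubly bonded oxygen and the singly bonded oxygen O1, and O1 carries the allyl chain, with the methylene carbon C5 next to it, the methine carbon C8 in the middle and the terminal methylene carbon C6 at the far end of the double bond: `O=[S@:7](C(F)F)[O:1][CH2:5][CH:8]=[CH2:6]>>O=[S@@:7](C(F)F)([CH2:6][CH:8]=[CH2:5])=[O:1]`. The step drawn here, read from left to right, is a [2,3] rearrangement of an allyl sulfinate to an allyl sulfone. The new bond C6-S7 forms, and C5-O1 breaks. C6-C8 drops to a single bond. C8-C5 rises to a double bond, and so does O1-S7. At the saddle point the reacting atoms S7, O1, C5, C8 and C6 form a ring of five atoms. In the product S7 carries four atoms: O1 and the second oxygen, both doubly bonded, the difluoromethyl carbon, and C6. C5 is now the terminal methylene carbon of the allyl chain. Nothing was optimised in a solvent model: the gas-phase geometries are kept, and the energy in such a model is computed on them as they are; the level is B3LYP-D3(BJ)/def2-SVP throughout, and the kind of energy is electronic; barriers are heights above the reactant at its lowest located minimum. The barrier of this step is 35.2 kcal/mol in the gas phase, 31.1 kcal/mol in a conductor-like polarizable continuum model of acetonitrile: a change of -4.1 kcal/mol. With 96 steps of this class counted, the shift of the barrier has -3.2 kcal/mol as its median and -4.4 kcal/mol to -2.5 kcal/mol as the span of eight in ten; this step is one of the counted; it lies within that span. For a further step that belongs to this class, take 3.2 kcal/mol off the value in the gas phase, and the result estimates that step's barrier in the conductor-like model of acetonitrile; the margin on that is 1.2 kcal/mol, the span's greatest distance from the median; that margin is on the change of medium alone. Worked through for this step, 35.2 kcal/mol less 3.2 kcal/mol equals 32.0 kcal/mol, and the calculation in the conductor-like model of acetonitrile has 31.1 kcal/mol, a distance of 0.9 kcal/mol, inside the margin; had nothing been taken off, 4.1 kcal/mol would lie between the two.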